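Let us put the two reactions side by side on the board. The cyano member is `N#C[C:2]([CH:4]=[CH2:7])=[CH2:3].C[N:1]=[O:5]>>C[N:1]1[CH2:3][C:2](C#N)=[CH:4][CH2:7][O:5]1`, and the chloro member is `Cl[C:2]([CH:4]=[CH2:7])=[CH2:3].C[N:1]=[O:5]>>C[N:1]1[CH2:3][C:2](Cl)=[CH:4][CH2:7][O:5]1`. In each a substituted butadiene meets nitrosomethane, `C[N:1]=[O:5]`. The bonds C3-N1 and C7-O5 form, and a six-membered ring results with the methyl group on N1. The one thing we change is the group on C2. C2 itself takes no new bond. It sits next to C3, the carbon that bonds to N1, and it is two atoms away from C7, the carbon that bonds to O5.

What would one say from the drawings alone? The forecaster reasoned that the nitroso partner takes up electrons and that the diene's ability to give them should decide the barrier. The forecaster argued that a cyano group would pull density out of the diene and would also stabilise the starting diene by conjugation that must be partly given up. Chlorine, in the forecaster's view, would be milder, since its lone pairs could give something back. It therefore expected the chloro member to have the lower barrier, by a moderate gap.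

Before any energy goes on the board, a word on conventions: energies are given in electronic energy at ωB97M-V/def2-TZVP//B3LYP-D3(BJ)/def2-SVP in the gas phase, unless something else is named, and a barrier is counted from the separated molecules. On the question of which member, the blind forecast that the chloro member would have the lower barrier does not hold: the barrier in electronic energy above the separated molecules at ωB97M-V/def2-TZVP//B3LYP-D3(BJ)/def2-SVP in the gas phase for the chloro member, 12.4 kcal/mol, is higher than that for the cyano member, 9.6 kcal/mol. From one member to the other, the barrier in electronic energy above the separated molecules at ωB97M-V/def2-TZVP//B3LYP-D3(BJ)/def2-SVP in the gas phase of the cyano member lies 2.8 kcal/mol below that of the chloro member. The blind forecast of 2.0 kcal/mol for the gap by which the chloro member would lie below the other, both barriers taken in electronic energy above the separated molecules at ωB97M-V/def2-TZVP//B3LYP-D3(BJ)/def2-SVP in the gas phase, came out 4.8 kcal/mol too large.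

Now we look at each transition state in turn, and for that by bond order is meant the Wiberg bond order in the IAO basis, by charge the IAO charge, at B3LYP-D3(BJ)/def2-SVP. The group stands beside C3. We begin with C3-N1. In the calculation, the share of its change in bond order that C3-N1 has made at the transition state of the cyano member, 37%, is smaller than that at the transition state of the chloro member, 43%. Within each member we then ask about the two forming bonds: at the transition state of the cyano member, C7-O5 is less advanced than C3-N1, and C3-N1 is further along than C7-O5 at the transition state of the chloro member. As to where the saddle point sits on the path, the transition state is early in both members.

Next come the charges on the reacting atoms. At the carbon beside the group, the charge on C3 at the transition state of the chloro member, -0.21 e, is more negative than that at the transition state of the cyano member, -0.18 e. At the oxygen end of the nitroso partner, the charge on O5 at the transition state of the cyano member, -0.28 e, is more positive than that at the transition state of the chloro member, -0.32 e. For the other end of the diene, the two members are about the same in the share of its change in bond order that C7-O5 has made and the charge on C7, all at the transition state.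

Where does the step end? The computed result is that the reaction energy in electronic energy between the separate, relaxed molecules of the two sides at ωB97M-V/def2-TZVP//B3LYP-D3(BJ)/def2-SVP in the gas phase for the chloro member, -35.9 kcal/mol, and that for the cyano member, -36.7 kcal/mol, are about the same.

Finally we go to the geometry's own level, where the barrier in electronic energy above the separated molecules at B3LYP-D3(BJ)/def2-SVP in the gas phase for the cyano member, 0.6 kcal/mol, is lower than that for the chloro member, 2.7 kcal/mol.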